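Read as drawn, the reaction `CCOC(=O)/[CH:5]=[CH:3]/[CH:2]=[CH:4]/COC[CH:1]=[CH2:6]>>CCOC(=O)[C@@H:5]1[CH2:6][C@@H:1]2COC[C@@H:4]2[CH:2]=[CH:3]1` places an ethyl ester group on C5, at one end of a conjugated pair of double bonds, C5-C3 and C2-C4, and a methylene group on C4, at the other end. As drawn, from left to right, this step is an intramolecular Diels-Alder reaction. The methylene group on C4 is joined through an ether oxygen to a second methylene group, which is attached to C1. C1 carries one hydrogen and is double-bonded to C6, a methylene end with no substituent beyond its two hydrogens. The two reacting units therefore belong to one molecule, linked between C4 and C1 by a chain of three atoms: carbon, oxygen, carbon. C3 and C2, the inner carbons of the diene, each carry one hydrogen and no other substituent. Two bonds form: C4-C1 closes between the two tethered carbons, and C5-C6 closes between the ester-bearing carbon and the methylene end. C2-C3 rises to a double bond. C4-C2 drops to a single bond, C3-C5 drops to a single bond, and C1-C6 drops to a single bond. The product is bicyclic. A new six-membered all-carbon ring contains C5, C6, C1, C4, C2 and C3, and a new five-membered ring containing the ether oxygen shares the C1-C4 bond with it. C5 now bears the ester group and one hydrogen, C6 is a ring methylene, and C1 and C4 are ring-fusion carbons with one hydrogen each. Both barriers are electronic energies in the gas phase, counted from the reactant at its lowest located minimum, on geometries from B3LYP-D3(BJ)/def2-SVP. At B3LYP/def2-SVP this step's barrier is 27.4 kcal/mol, at B3LYP-D3(BJ)/def2-SVP 20.2 kcal/mol: a move by -7.2 kcal/mol. For that change the class's median is -7.3 kcal/mol over 329 steps computed alike; eight of ten lie between -9.0 kcal/mol and -4.6 kcal/mol; this step lies inside that span. A next step of this class computed alike: its barrier at B3LYP/def2-SVP plus the class's median, give or take 2.7 kcal/mol, is what to expect at B3LYP-D3(BJ)/def2-SVP: it held in eight of ten or more of these steps. This step's own sum, 20.1 kcal/mol, misses its barrier at B3LYP-D3(BJ)/def2-SVP by 0.1 kcal/mol: within the allowance.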